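Which groups sit on or next to the reacting atoms of `CC(=O)/[CH:5]=[CH:1]/[CH2:6][SiH:7](C)C>>CC(=O)[C@@H:5]([CH:1]=[CH2:6])[SiH:7](C)C`? C5 carries an acetyl group and one hydrogen, and a double bond joins it to C1. C1 carries one hydrogen and links C5 to C6, a methylene carbon. C6 holds Si7, and Si7 carries one hydrogen and two methyl groups. As drawn, the acetyl group and C6 stand trans across the double bond. The atoms C5, C1, C6 and Si7 thus make an unbranched chain, with the carbonyl carbon attached at the C5 end and the silicon at the C6 end.

Where does the silicon stand at the other end of the step? The product is `[CH2:6]=[CH:1][C@H:5](C(C)=O)[SiH:7](C)C`. Here Si7 sits on C5, which now has four neighbours: the acetyl group, Si7, C1 and one hydrogen. C5 is a stereocentre as drawn. C1 and C6 make up a vinyl group, and C6 has no bond to silicon. The hydrogen on Si7 and both methyl groups stay on the silicon. Nothing enters and nothing leaves, so the two structures are isomers.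

Which bonds have to change? Si7-C6 breaks and Si7-C5 forms, in the same step. C6-C1 rises to a double bond and C1-C5 drops to a single bond. The silicon thus passes from one end of a three-carbon unit to the other, and the double bond passes from the acetyl end of that unit to its far end.

What shape does the saddle point between these two structures have? In the transition state of this step, the carbonyl of the acetyl group is s-cis to the reacting C1-C5 double bond.

How high is that saddle point?

Energies are electronic, at B3LYP-D3(BJ)/def2-SVP; the barrier is counted from the minimum at the reactant end of the path; each number in a solvent rests on single points at the gas-phase geometries and is set against the gas phase; 0.5 kcal/mol or less counts as about the same. In the calculation this silicon shift has a barrier of 42.5 kcal/mol in the gas phase.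

In the conductor-like model acetonitrile lowers the barrier by 1.4 kcal/mol and toluene lowers it by 0.7 kcal/mol. In SMD acetonitrile lowers the barrier by 0.7 kcal/mol and toluene raises it by 0.1 kcal/mol: the second counts as about the same as in the gas phase. Between the conductor-like model and SMD the barrier differs most for toluene: by 0.8 kcal/mol, SMD's being the higher.

Charges are IAO charges. The labelled atoms are the acetyl-bearing carbon C5, the chain carbon C1, the methylene carbon C6 and the silicon Si7; at them Si7-C5 forms, Si7-C6 breaks, C6-C1 rises to a double bond and C1-C5 drops to a single bond. At the transition state the labelled atoms bear 0.17 e more charge, signs aside, than at the reactant end of the path. In every 100 steps computed alike whose labelled atoms bear over 0.10 e more charge, signs aside, at the transition state, acetonitrile in the conductor-like model lowers the barrier in 62, raises it in 17 and leaves it about the same in 21: this step belongs to the 62 with the lower barrier; in SMD acetonitrile lowers this step's barrier.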